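The forecaster's first thought, on seeing a linear three-atom unit next to a terminal vinyl group, would be of one ring closure in a single event. Let us put the two molecules on the board before we follow that thought. We have `Cl[C:3]#[N+:7][O-:4]` and `C=CC(=O)[CH:5]=[CH2:9]`, and the drawn product is `C=CC(=O)[C@H:5]1[O:4][N:7]=[C:3](Cl)[CH2:9]1`. To fix names, partner A is `[O-:4][N+:7]#[C:3]Cl`, which bears C3, O4 and N7, and partner B is `C=CC(=O)[CH:5]=[CH2:9]`, which bears C5 and C9. Reading the drawings, C3-C9 forms and O4-C5 forms. The ring in the product has five members: C5, O4, N7, C3 and C9. C5 carries the carbonyl group, C9 is the methylene end of the vinyl group, and C3 carries the chlorine.

Now the reasoning from the structures alone. The forecaster reasoned that the carbonyl group on C5 would draw electron density out of the double bond. It reasoned that the empty orbital of the alkene would be weighted toward C9. The forecaster mistook C3 for the nucleophilic end of the three-atom unit (in a nitrile oxide that end is the oxygen), so the carbon-carbon contact was expected to be the tighter of the two. The oxygen-carbon contact to the substituted C5 was expected to stay longer. The chlorine on C3 was expected to slow things somewhat. The forecaster thought that the s-cis arrangement would keep the carbonyl group conjugated with the reacting double bond, so that the climb would stay moderate. The forecaster argued that two new sigma bonds would replace two pi bonds, that much energy should therefore be released, and that the saddle point should therefore come early with long forming bonds. For the barrier, the forecaster assumed an electronic part and expected an entropy cost on top for bringing two molecules together.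

Let us now go through what the calculation has, beginning with geometry. At the saddle point the reacting atoms form a ring of five atoms, with the carbonyl group on C5 s-cis to the reacting double bond. The optimised structure shows a C3-C9 distance of 2.26 Å at the transition state. On that carbon-carbon contact, the forecast of 2.15 Å for C3-C9 is 0.11 Å shorter than the calculated value and counts as a hit. For the other contact we find an O4-C5 distance of 2.51 Å. The forecast of 2.40 Å for O4-C5 is 0.11 Å shorter than the calculated value and counts as a hit. For scale, the path ends with a C3-C9 distance of 1.50 Å at the product end of the path and an O4-C5 distance of 1.45 Å.

How far have the bonds come at that point? A word on definitions: by bond order is meant the Wiberg bond order in the IAO basis, by charge the IAO charge, at B3LYP-D3(BJ)/def2-SVP. In those terms, C3-C9 has made 24% of its change in bond order at the transition state, and O4-C5 has made 15% of its change in bond order. We also note that the two forming bonds have made 20% of their change in bond order on average. Regarding the position of the saddle point along the path, the blind forecast that the transition state would be early holds: the transition state is early.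

What does it cost each molecule to get there? Here we need energies, and the convention is this: barriers are counted from the separated molecules; unless something else is named they are given in free energy (low modes after Grimme, 1 atm), in the gas phase, at ωB97M-V/def2-TZVP//B3LYP-D3(BJ)/def2-SVP. Splitting the electronic climb into its parts, the 10.2 kcal/mol of electronic energy to distort partner A, the 1.8 kcal/mol of electronic energy to distort partner B and the electronic interaction energy of -11.6 kcal/mol between them add up to the barrier of 0.4 kcal/mol in electronic energy above the separated molecules at B3LYP-D3(BJ)/def2-SVP in the gas phase.

The overall change comes out as a reaction energy in free energy (low modes after Grimme, 1 atm) between the separate, relaxed molecules of the two sides at ωB97M-V/def2-TZVP//B3LYP-D3(BJ)/def2-SVP in the gas phase that comes to -43.8 kcal/mol.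

That leaves the height of the climb itself, and for it we compute a barrier in free energy (low modes after Grimme, 1 atm) above the separated molecules at ωB97M-V/def2-TZVP//B3LYP-D3(BJ)/def2-SVP in the gas phase that comes to 18.2 kcal/mol. As for the height, the blind forecast of 21.0 kcal/mol for the barrier in free energy (low modes after Grimme, 1 atm) above the separated molecules at ωB97M-V/def2-TZVP//B3LYP-D3(BJ)/def2-SVP in the gas phase lies 2.8 kcal/mol over the calculated value.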